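What could the forecaster see? It had the drawing of the step, `CCOc1cc[c:3](-[c:4]2[n:8][o:1][c:7](=O)[o:5]2)o1>>CCOc1cc[c:3]([N:8]=[C:4]=[O:5])o1.O=[C:7]=[O:1]`, and the list of bonds that change in it. What could it not see? It had no energy, no length and no charge. Start with the drawing. The five-membered ring runs from C4 through N8, O1, C7 and O5 and back to C4. C7 carries a carbonyl oxygen outside the ring, and C4 carries a furan ring through C3. C3 and the carbon that bears the ethoxy group both flank the furan oxygen. C3-N8 forms, while C3-C4, N8-O1 and C7-O5 break. As drawn, from left to right, this step is a loss of carbon dioxide from a dioxazolone to an isocyanate (the Lossen type).

The forecaster reasoned that N8-O1 would be the weak link and the trigger. It pictured nitrogen becoming electron-poor as that bond stretched, and C3 shifting from C4 to N8. It reasoned that the electron-rich furan ring would donate into that nitrogen. The ethoxy group should push further density toward C3 and bring the barrier down. The forecaster expected a bridge at the transition state, with C3 still bound to C4 and C3-N8 partly made. It expected C7-O5 to be only stretched because it thought the carbon dioxide fragment would collapse at almost no cost once N8-O1 was gone. The forecaster judged that the transition state would sit midway in character, with the nitrogen-oxygen rupture well along and the release of carbon dioxide still to come.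

What has to be known, then? The geometry comes before anything else, beginning with the distance between the migrating carbon and nitrogen. The product end of the path has C3-N8 at 1.36 Å at the product end of the path, and the optimised saddle point has C3-N8 at 2.05 Å at the transition state. The forecast of 2.05 Å for C3-N8 turned out exactly right, which counts as a hit.

What of the bond that C3 leaves? The calculation sets C3-C4 at 1.43 Å at the reactant end of the path beside C3-C4 at 1.48 Å at the transition state.

Next come the two ring bonds that break. In the nitrogen-oxygen case the computed structures pair N8-O1 at 1.41 Å at the reactant end of the path with N8-O1 at 1.98 Å at the transition state. The other ring bond goes from C7-O5 at 1.38 Å at the reactant end of the path to C7-O5 at 1.85 Å at the transition state. The forecast of 1.55 Å for C7-O5 turned out 0.30 Å too short.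

Distances of different bonds still leave a question open: how far has each bond come in its change? For that measure, by bond order is meant the Wiberg bond order in the IAO basis, by charge the IAO charge, at B3LYP-D3(BJ)/def2-SVP. The bond order of C3-C4 at the transition state, 0.92, is larger than that of N8-O1, 0.34, and the bond order of N8-O1 at the transition state, 0.34, and that of C7-O5, 0.38, are about the same. The new bond stands at C3-N8 with a bond order of 0.26 at the transition state. In the departing carbon dioxide the calculation has O1-C7 with a bond order of 1.58, and on the isocyanate side C4-O5 with a bond order of 1.37.

Put as shares of the whole change, C3-N8 stands at 22% of its change in bond order, and C3-C4 stands at 17% of its change in bond order. For the two ring bonds, N8-O1 stands at 66% of its change in bond order, and C7-O5 stands at 61% of its change in bond order. The four forming and breaking bonds have made 42% of their change in bond order on average. The blind forecast that the transition state would be central holds: the transition state is central.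

Is there a sequence along the path? Along the path N8-O1 and C7-O5 change together, and along the path C3-C4 lags behind C3-N8. The path runs in one stage.

And what happens to the charge on the two oxygens that lose a ring bond? At O1 the calculation pairs O1 with a charge of -0.21 e at the reactant end of the path with O1 with a charge of -0.36 e at the transition state. At O5 the pair is O5 with a charge of -0.30 e at the reactant end of the path and O5 with a charge of -0.42 e at the transition state.

That leaves the energies, and a sceptic asks what they are counted against. Here the level is ωB97M-V/def2-TZVP//B3LYP-D3(BJ)/def2-SVP in the gas phase, energies are told in enthalpy and a barrier is measured from the minimum at the reactant end of the path, save where something else is named. Between the ends of the step the calculation arrives at a reaction energy that comes to -41.6 kcal/mol between the minima at the two ends of the path, in enthalpy at ωB97M-V/def2-TZVP//B3LYP-D3(BJ)/def2-SVP in the gas phase. How high is the pass on the way there, and how much does the answer depend on the functional? With the saddle point and the minima on both sides kept as optimised at B3LYP-D3(BJ)/def2-SVP, the barrier in enthalpy above the minimum at the reactant end of the path in the gas phase comes to 34.7 kcal/mol at B3LYP-D3(BJ)/def2-SVP, 40.3 kcal/mol at M06-2X/6-311+G(d,p), 36.7 kcal/mol at ωB97X-D/6-311+G(d,p), 42.7 kcal/mol at ωB97X-D/def2-SVP and 38.8 kcal/mol at ωB97M-V/def2-TZVP. The blind forecast of 31.0 kcal/mol for the barrier in enthalpy above the minimum at the reactant end of the path at ωB97M-V/def2-TZVP//B3LYP-D3(BJ)/def2-SVP in the gas phase turned out 7.8 kcal/mol too low.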